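Which groups sit on the reacting atoms of `CC[C:2](=[CH2:4])[CH2:3][C:6](C)(N)[NH2:7]>>[H]/[N:7]=[C:6](/C)N.CC[C:2]([CH3:4])=[CH2:3]`? C6 carries a methyl group and two amino groups, and one of these, the N7 group, holds H7. C3 is a methylene group between C6 and C2, and C2 bears an ethyl group and a double bond to the terminal methylene carbon C4.

A carbon-hydrogen bond forms, a carbon-carbon bond breaks, a hydrogen-nitrogen bond breaks, a carbon-carbon single bond becomes a double bond, a carbon-nitrogen single bond becomes a double bond and a carbon-carbon double bond becomes a single bond: this pattern the step shares with the other members of its class, steps that start from one molecule, all from two public data sets, all recomputed at one level. The sorting looks at the changing bonds and at which of them share an atom, at nothing beyond in the molecule; the members hold up to 10 non-hydrogen atoms.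

What is the starting molecule? It is `[CH2:4]=[C:2](CC)[CH2:3][C:6](C)(N)[NH2:7]`, an open-chain geminal diamine in which C3 links the diamine carbon C6 to the alkene carbon C2.

Which bonds change between the named atoms? N7-H7 breaks and C4-H7 forms, and H7 is the atom these two bonds share. C6-C3 breaks, which divides the molecule in two. C6-N7 rises to a double bond, C2-C3 rises to a double bond, and C4-C2 drops to a single bond. At the saddle point the reacting atoms form a ring of six atoms.

What is new on the product side? It holds two molecules: the amidine `[H]/[N:7]=[C:6](/C)N`, whose C6-N7 double bond is new, with one hydrogen left on N7, and the alkene `[CH2:3]=[C:2]([CH3:4])CC`, in which C3 is now the terminal methylene and C4 a methyl group.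

Measured from the minimum at the reactant end of the path, the two barriers share one level, B3LYP-D3(BJ)/def2-SVP in the gas phase, which also gave geometries and harmonic frequencies; in this class one molecule passes through the saddle point. At absolute zero the vibrations still hold energy, the zero-point energy; its change up to the saddle point corrects the electronic barrier. This step's barrier is 34.3 kcal/mol in electronic energy and 29.9 kcal/mol with zero-point energy: a correction of -4.4 kcal/mol. 44 steps counted for the class: a median correction of -4.6 kcal/mol, four in five between -5.4 kcal/mol and -3.5 kcal/mol; this step's correction lies inside that range. With 4.6 kcal/mol taken off, the electronic barrier met the barrier with zero-point energy within 1.1 kcal/mol in at least four of five counted steps; the same serves for a further step of the class. Checked on this step itself: 29.7 kcal/mol from the rule, 29.9 kcal/mol from the calculation, a distance of 0.2 kcal/mol, inside the margin.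

How often such an estimate holds was counted on some computed cases of the class; for further cases it may hold less often.

B3LYP-D3(BJ)/def2-SVP puts this step's electronic barrier too low: on the same geometries ωB97M-V/def2-TZVP gives 44.6 kcal/mol.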